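Bonds to break in `N#Cc1ccc(-[n:9]2[n:4][n:8][c:7](-c3ccccc3)[n:3]2)cc1>>N#Cc1ccc([N-:9][N+:3]#[C:7]c2ccccc2)cc1.[N:4]#[N:8]`: C7-N8 and N9-N4, with no new bond between atoms that start apart. As drawn, from left to right, this step is a loss of dinitrogen from a 2,5-disubstituted tetrazole to a nitrile imine.

The reactant, `N#Cc1ccc(-[n:9]2[n:4][n:8][c:7](-c3ccccc3)[n:3]2)cc1`, has a five-membered ring of four nitrogens and one carbon, running N9, N4, N8, C7, N3 and back to N9. Every labelled atom is a ring atom. Two of them carry substituents: N9 bears a benzene ring with a cyano group para to the ring nitrogen, and C7 bears a plain phenyl group. N4, N8 and N3 carry nothing beyond their ring neighbours. C7-N8 and N9-N4 are the two ring bonds that tie the pair N4 and N8 to the other three ring atoms. Cutting both takes that pair out whole, and the five-membered ring is gone from both products. N9 starts with N4 and N3 as ring neighbours and keeps only N3. C7 starts with N8 and N3 as ring neighbours and likewise keeps only N3.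

N4-N8, a ring bond in the reactant, is the triple bond of dinitrogen, `N#N`. C7-N3, also a ring bond in the reactant, is drawn as a triple bond in the other product, `N#Cc1ccc([N-:9][N+:3]#[C:7]c2ccccc2)cc1`. That product is an open chain with N3 at its centre, carrying a formal positive charge. N9 now carries a formal negative charge along with its cyano-substituted benzene ring, and C7 has the phenyl group and the triple bond to N3. The cyano group and both benzene rings appear unchanged on the two sides.

Counted from the reactant at its lowest located minimum: electronic energies, gas phase, geometries from B3LYP-D3(BJ)/def2-SVP throughout. This step's barrier is 36.3 kcal/mol at B3LYP-D3(BJ)/def2-SVP and 32.7 kcal/mol at B3LYP-D3(BJ)/def2-TZVP: it moves by -3.6 kcal/mol. Among the 125 steps of its class computed alike the median move is -3.5 kcal/mol; between -3.8 kcal/mol and -3.2 kcal/mol lie eight of ten: this step lies inside that span. Add the class's median to a barrier at B3LYP-D3(BJ)/def2-SVP: in eight of ten or more of these steps the sum lay within 0.3 kcal/mol of the barrier at B3LYP-D3(BJ)/def2-TZVP; on a next step of the class allow for as much. Tried on this step: 32.8 kcal/mol expected, 32.7 kcal/mol found at B3LYP-D3(BJ)/def2-TZVP: off by 0.1 kcal/mol, inside the allowance.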